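What can be said before any number is asked for? Start with `[N-:1]=[N+:4]=[O:3]`: three atoms in a row, N1 at one end with the negative formal charge, N4 in the middle with the positive one, O3 at the other end, and no substituent anywhere. Then take `CC(=O)OCC[C:5]#[CH:2]`, where the triple bond joins C2 and C5. C2 carries one hydrogen. C5 carries a chain of two methylene groups, and the ester group sits at the end of that chain, its oxygen bonded to the second methylene. No atom of the ester group is a reacting atom.

What has to be decided is which end meets which carbon. The reaction with oxygen on the substituted carbon is drawn as `[N-:1]=[N+:4]=[O:3].CC(=O)OCC[C:5]#[CH:2]>>CC(=O)OCC[c:5]1[o:3][n:4][n:1][cH:2]1`: O3-C5 forms, N1-C2 forms, and the product is `CC(=O)OCCc1cnno1`. The rival, with nitrogen on the substituted carbon, is drawn as `[N-:1]=[N+:4]=[O:3].CC(=O)OCC[C:5]#[CH:2]>>CC(=O)OCC[c:5]1[n:1][n:4][o:3][cH:2]1`: here O3-C2 forms, N1-C5 forms, and the product is `CC(=O)OCC[c:5]1[cH:2][o:3][n:4][n:1]1`. Each product is a ring of five atoms, with the chain on C5. Oxygen stands beside C5 on one path, nitrogen on the other.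

Which pairing could one pick from the structures alone? The forecaster reasoned that N1 would be the nucleophilic end and that O3 would be the weakly reacting end, but it was probably mistaken about N1: in the usual picture of nitrous oxide, the oxygen is the nucleophilic end and the terminal nitrogen the electrophilic one. The forecaster expected N1 to make the strongest forming bond, and it thought that the terminal carbon C2 would be the better acceptor. It inferred that bonding there should throw positive character onto C5, where the alkyl chain would stabilize it, but the inference is mistaken: an electrophile would do that, while a nucleophile would leave negative character on C5. By the same inference, the forecaster argued that the rival path would leave positive character on C2, poorly stabilized. The ester group was thought to be too remote to reverse this. The forecaster expected that the path with the substituted carbon at oxygen would have the lower barrier.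

What follows is electronic energy at ωB97M-V/def2-TZVP on geometries from B3LYP-D3(BJ)/def2-SVP in the gas phase, with each barrier counted from the separated molecules, wherever nothing else is named. As to the barriers, the blind forecast that the substituted carbon at oxygen path would have the lower barrier does not hold: the barrier in electronic energy above the separated molecules at ωB97M-V/def2-TZVP//B3LYP-D3(BJ)/def2-SVP in the gas phase on the substituted carbon at oxygen path, 28.1 kcal/mol, and that on the substituted carbon at nitrogen path, 29.0 kcal/mol, are about the same.

What do the two saddle points look like? On both paths the reacting atoms form a ring of five atoms at the transition state. To follow the new bonds a yardstick is needed: bond orders are Wiberg bond orders in the IAO basis, at B3LYP-D3(BJ)/def2-SVP. Take one of the new bonds: O3-C5 has covered 22% of the way to its product bond order at the transition state of the substituted carbon at oxygen path. For the other, N1-C2 has covered 31% of the way to its product bond order. The rival saddle point gets the same two questions. For one of its new bonds, O3-C2 has covered 25% of the way to its product bond order at the transition state of the substituted carbon at nitrogen path, and for the other, N1-C5 has covered 30% of the way to its product bond order.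

What can the barriers themselves support? Their distance is the number to ask for: the barrier in electronic energy above the separated molecules at ωB97M-V/def2-TZVP//B3LYP-D3(BJ)/def2-SVP in the gas phase of the substituted carbon at nitrogen path and that of the substituted carbon at oxygen path lie 0.9 kcal/mol apart, which counts as about the same. Is that enough to rank the paths? The substituted carbon at oxygen path and the substituted carbon at nitrogen path lie too close to name a winner.

Do the transition states differ anywhere? Start with the overall share of bond change: the mean share of their change in bond order that the two forming bonds have made at the transition state of the substituted carbon at oxygen path, 26%, and that at the transition state of the substituted carbon at nitrogen path, 28%, are about the same. Next comes the balance between the two new bonds: the synchronicity at the transition state of the substituted carbon at nitrogen path, 0.91, is larger than that at the transition state of the substituted carbon at oxygen path, 0.83. Where do these structures stand along the reaction? The transition state is early in both paths.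

And do the products set the paths apart? The reaction energy in electronic energy between the separate, relaxed molecules of the two sides at ωB97M-V/def2-TZVP//B3LYP-D3(BJ)/def2-SVP in the gas phase on the substituted carbon at oxygen path, -46.5 kcal/mol, and that on the substituted carbon at nitrogen path, -45.6 kcal/mol, are about the same. And the barriers at the level that supplied the geometries? The barrier in electronic energy above the separated molecules at B3LYP-D3(BJ)/def2-SVP in the gas phase on the substituted carbon at oxygen path, 22.5 kcal/mol, and that on the substituted carbon at nitrogen path, 23.5 kcal/mol, are about the same.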